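The starting molecule `NC(=O)/[CH:6]=[CH:5]/COC/[CH:9]=[CH:1]/[CH:4]=[CH2:2]` is one open chain. At one end stands a primary amide group, bonded directly to C6, and C6 is doubly bonded to C5. From C5 a methylene group, an ether oxygen and another methylene group lead to C9. C9 opens a chain of four carbons, C9, C1, C4 and C2, drawn with double bonds C1-C9 and C2-C4; C2 is an unsubstituted methylene end.

Which bonds must change to reach `NC(=O)[C@H:6]1[CH2:2][CH:4]=[CH:1][C@H:9]2COC[C@@H:5]21`? C2-C6 forms and C9-C5 forms. C2-C4 drops to a single bond, C1-C9 drops to a single bond and C6-C5 drops to a single bond, while C4-C1 rises to a double bond.

What rings does that leave in the product? The four diene carbons and the two alkene carbons make up a six-membered carbocycle with one double bond. The ether tether, with C9 and C5, makes up a five-membered ring holding the oxygen. The two rings share the new bond between C9 and C5, and the amide group stays on C6.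

What shape does the saddle point take? The calculation locates it with the four-carbon unit s-cis and with the trans arrangement. This saddle point and the minima on both sides were optimised at B3LYP-D3(BJ)/def2-SVP; every other level here is a single point on those structures.

How high is the barrier, and how does the number differ from level to level? The convention comes before any value: energies are given in electronic energy at B3LYP-D3(BJ)/def2-SVP in the gas phase, unless something else is named, and a barrier is counted from the reactant at its lowest located minimum. At the geometry's own level the climb comes out as a barrier of 18.5 kcal/mol in electronic energy above the reactant at its lowest located minimum at B3LYP-D3(BJ)/def2-SVP in the gas phase, and the ring closure shows a -32.1 kcal/mol reaction energy in electronic energy between the separate, relaxed molecules of the two sides at B3LYP-D3(BJ)/def2-SVP in the gas phase.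

What does the level without the dispersion term give? The single points yield a barrier of 26.8 kcal/mol in electronic energy above the reactant at its lowest located minimum at B3LYP/def2-SVP//B3LYP-D3(BJ)/def2-SVP in the gas phase. Against the starting level, going from B3LYP-D3(BJ)/def2-SVP to B3LYP/def2-SVP//B3LYP-D3(BJ)/def2-SVP, in electronic energy in the gas phase, raises the barrier, counted from the reactant at its lowest located minimum, by 8.2 kcal/mol. The two sides are separated by a -25.3 kcal/mol reaction energy in electronic energy between the separate, relaxed molecules of the two sides at B3LYP/def2-SVP//B3LYP-D3(BJ)/def2-SVP in the gas phase.

What comes next, with another hybrid that keeps the same basis set and dispersion term? Here the computed value is a barrier of 15.8 kcal/mol in electronic energy above the reactant at its lowest located minimum at PBE0-D3(BJ)/def2-SVP//B3LYP-D3(BJ)/def2-SVP in the gas phase, and going from B3LYP-D3(BJ)/def2-SVP to PBE0-D3(BJ)/def2-SVP//B3LYP-D3(BJ)/def2-SVP, in electronic energy in the gas phase, lowers the barrier, counted from the reactant at its lowest located minimum, by 2.7 kcal/mol. For the whole step this level has a -42.9 kcal/mol reaction energy in electronic energy between the separate, relaxed molecules of the two sides at PBE0-D3(BJ)/def2-SVP//B3LYP-D3(BJ)/def2-SVP in the gas phase.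

And what of the remaining level, which differs in both respects? For the reaction as a whole it has a -38.4 kcal/mol reaction energy in electronic energy between the separate, relaxed molecules of the two sides at M06-2X/6-31G(d)//B3LYP-D3(BJ)/def2-SVP in the gas phase. The saddle point stands at a barrier of 19.9 kcal/mol in electronic energy above the reactant at its lowest located minimum at M06-2X/6-31G(d)//B3LYP-D3(BJ)/def2-SVP in the gas phase. Set against the geometry's own level, going from B3LYP-D3(BJ)/def2-SVP to M06-2X/6-31G(d)//B3LYP-D3(BJ)/def2-SVP, in electronic energy in the gas phase, raises the barrier, counted from the reactant at its lowest located minimum, by 1.4 kcal/mol.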